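As drawn in `O=C1CC[N+:5](=[CH2:4])[N-:7]1.FC(F)(F)c1ccc([C:9]#[CH:8])cc1>>O=C1CC[N:5]2[CH2:4][C:9](c3ccc(C(F)(F)F)cc3)=[CH:8][N:7]12`, a carbonyl carbon stands next to N7, which carries the formal negative charge, a methylene end C4 stands on N5, which carries the formal positive charge, and an aryl ring stands on the alkyne carbon C9. As drawn, from left to right, this step is a 1,3-dipolar cycloaddition of an azomethine imine to an alkyne. The azomethine imine `[CH2:4]=[N+:5]1CCC(=O)[N-:7]1` has a five-membered ring made up of N5, N7, the carbonyl carbon and two ring methylene groups, with the two nitrogens bonded directly to each other. C4 lies outside this ring, joined to N5 by a double bond and carrying two hydrogens. The alkyne `[CH:8]#[C:9]c1ccc(C(F)(F)F)cc1` is terminal: C8 carries one hydrogen, and the aryl ring on C9 is a phenyl ring with a trifluoromethyl group para to the alkyne. Two bonds form: C4-C9 joins the methylene end to the aryl-bearing alkyne carbon, and N7-C8 joins the negatively charged nitrogen to the hydrogen-bearing alkyne carbon. C4-N5 drops to a single bond, and C9-C8 drops to a double bond. In the product `O=C1CC[N:5]2[CH2:4][C:9](c3ccc(C(F)(F)F)cc3)=[CH:8][N:7]12`, a new five-membered ring of N5, C4, C9, C8 and N7 shares the bond between the two nitrogens with the original ring, and both formal charges are gone; C4 now bears C9, and C8 now bears N7. Electronic energies in the gas phase, barriers from the separated molecules; both levels on geometries from B3LYP-D3(BJ)/def2-SVP. Between M06-2X/def2-TZVP and ωB97M-V/def2-TZVP this step's barrier moves by -1.2 kcal/mol: from 11.0 kcal/mol to 9.8 kcal/mol. Among the 54 steps of its class computed alike the median move is -0.8 kcal/mol; between -1.3 kcal/mol and -0.4 kcal/mol lie eight of ten: this step lies inside that span. For a next step computed alike expect the barrier at ωB97M-V/def2-TZVP within 0.5 kcal/mol of its barrier at M06-2X/def2-TZVP plus the class's median: in the class itself that held for eight of ten or more of the steps. This step itself: 11.0 kcal/mol at M06-2X/def2-TZVP against 9.8 kcal/mol at ωB97M-V/def2-TZVP, 1.2 kcal/mol apart; with the median added 10.2 kcal/mol, 0.4 kcal/mol apart: within the allowance. This step does not belong to the 54 steps counted.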